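Two groups sit at the ends that react, a methoxy group on one carbon of an alkyne and a cyanomethyl group on the outer nitrogen of an azide that carries a substituent: `N#CC[N:6]=[N+:5]=[N-:1].CO[C:3]#[CH:4]>>CO[c:3]1[n:1][n:5][n:6](CC#N)[cH:4]1`. As drawn, from left to right, this step is a 1,3-dipolar cycloaddition of an azide to an alkyne.

The azide `N#CC[N:6]=[N+:5]=[N-:1]` is a chain of three nitrogens. N6 carries the substituent, a methylene group that bears the cyano group, and this methylene group separates the cyano group from N6. N5, in the middle of the chain, has the formal positive charge. N1, at the open end, has the formal negative charge and bears no substituent. The alkyne `CO[C:3]#[CH:4]` has a triple bond between C3 and C4. C3 bears the oxygen of the methoxy group, directly bonded to this reacting carbon, and C4 bears a hydrogen.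

Each molecule has two different reacting ends, and the drawing pairs them in one way. N6-C4 forms, joining the substituted nitrogen to the carbon with the hydrogen. N1-C3 forms, joining the open end of the azide to the carbon with the methoxy group.

The product `CO[c:3]1[n:1][n:5][n:6](CC#N)[cH:4]1` is a triazole, a five-membered ring of three nitrogens and two carbons. The formal charges of the azide are gone, and the old triple bond C4-C3 is now a ring bond. In the new ring, N6 bears the cyanomethyl group, C3 bears the methoxy group and C4 bears its hydrogen, while N1 and N5 bear no substituent.

Geometries from B3LYP-D3(BJ)/def2-SVP; on them electronic energies in the gas phase, barriers from the separated molecules. -2.6 kcal/mol: by so much this step's barrier moves from M06-2X/def2-TZVP, 23.9 kcal/mol, to ωB97M-V/def2-TZVP, 21.3 kcal/mol. Its class, 131 steps computed alike, has a median of -2.7 kcal/mol for that change, with eight of ten from -3.2 kcal/mol to -2.3 kcal/mol: this step lies inside that span. For a next step of this class computed alike: add the class's median to the barrier at M06-2X/def2-TZVP and allow for 0.5 kcal/mol: in eight of ten or more of these steps the sum lay that near the barrier at ωB97M-V/def2-TZVP. On this step itself 23.9 kcal/mol with the median added gives 21.2 kcal/mol, 0.1 kcal/mol from the 21.3 kcal/mol at ωB97M-V/def2-TZVP: within that allowance; with nothing added the two barriers lie 2.6 kcal/mol apart; this step is one of the 131 steps counted.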